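A: The same starting structure goes two ways here, `CO[Si](OC)(OC)/[CH:2]=[CH:8]/[CH2:1][O:3][CH:4]=[CH2:9]`, and both paths put the same bonds through the same change. What differs is the name: one path goes by a chair transition state, the other by a boat transition state.

B: Read the structure before we go on. What is bonded to what?

A: C2 carries the trimethoxysilyl group and is double-bonded to C8. C8 is joined to the methylene carbon C1, C1 to O3, O3 to C4, and C4 is double-bonded to the terminal carbon C9. That makes a chain of six atoms from C2 to C9.

B: And the reaction as drawn?

A: It is drawn as `CO[Si](OC)(OC)/[CH:2]=[CH:8]/[CH2:1][O:3][CH:4]=[CH2:9]>>CO[Si](OC)(OC)[C@H:2]([CH2:9][CH:4]=[O:3])[CH:8]=[CH2:1]`. The two ends of the chain meet: C9-C2 forms and O3-C1 breaks. C4-O3 rises to a double bond, and so does C1-C8. C9-C4 drops to a single bond, and so does C8-C2.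

B: Then C2 ends up with four different groups: the silyl group, a hydrogen, the vinyl group made of C8 and C1, and the C9 arm that ends in the aldehyde. Do both paths give the same product?

A: The chair path is drawn to `[CH2:1]=[CH:8][C@@H:2]([CH2:9][CH:4]=[O:3])[Si](OC)(OC)OC` and the boat path to `[CH2:1]=[CH:8][C@H:2]([CH2:9][CH:4]=[O:3])[Si](OC)(OC)OC`: the same connectivity, with opposite configuration at C2. These are mirror images, and the hand drawn is arbitrary: the reactant is achiral, so each path gives both enantiomers.

B: Then three things stay open. How far have the two bonds come at each transition state? How high is each barrier from the shared reactant? And does any distance go along with the barrier?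

A: On both paths the reacting atoms form a ring of six atoms, and the name says how these lie: roughly as in the chair form or the boat form of cyclohexane. Start with the chair. Its optimised saddle point shows lengths of 2.36 Å for C9-C2 and 1.92 Å for O3-C1 at the chair transition state.

B: And the boat?

A: The boat saddle point shows lengths of 2.44 Å for C9-C2 and 2.00 Å for O3-C1 at the boat transition state.

B: How far along does that put the two bonds?

A: Bond orders are Wiberg bond orders in the IAO basis, at B3LYP-D3(BJ)/def2-SVP. In the calculation, the two forming and breaking bonds have made 42% of their change in bond order on average at the chair transition state, and the two forming and breaking bonds have made 45% of their change in bond order on average at the boat transition state. As for the place on the path, the transition state is central in both paths.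

B: Which of the two bonds has come further on each path?

A: At the chair transition state, O3-C1 is further along than C9-C2, and O3-C1 is further along than C9-C2 at the boat transition state.

B: Now the heights.

A: Here the level is ωB97M-V/def2-TZVP//B3LYP-D3(BJ)/def2-SVP in the gas phase, energies are told in electronic energy and a barrier is measured from the reactant at its lowest located minimum, save where something else is named. For the two barriers, from the chair path to the boat path the barrier in electronic energy above the reactant at its lowest located minimum at ωB97M-V/def2-TZVP//B3LYP-D3(BJ)/def2-SVP in the gas phase goes up by 5.9 kcal/mol, from 32.6 kcal/mol to 38.5 kcal/mol. On these numbers, the chair path is favoured over the boat path, of the paths computed.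

B: And with the energies from the optimisation itself?

A: There, the barrier in electronic energy above the reactant at its lowest located minimum at B3LYP-D3(BJ)/def2-SVP in the gas phase on the chair path, 26.9 kcal/mol, is lower than that on the boat path, 31.5 kcal/mol.

B: What about the energy of the whole reaction on each path?

A: The reaction energy in electronic energy between the reactant and the product, each at its lowest located minimum at ωB97M-V/def2-TZVP//B3LYP-D3(BJ)/def2-SVP in the gas phase on the chair path, -16.3 kcal/mol, and that on the boat path, -16.3 kcal/mol, are about the same.

B: Then set the two transition states side by side. What of the forming bond?

A: C9-C2 at the chair transition state, 2.36 Å, is shorter than that bond at the boat transition state, 2.44 Å.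

B: The breaking bond?

A: O3-C1 at the boat transition state, 2.00 Å, is longer than that bond at the chair transition state, 1.92 Å.

B: And the progress of the pair, and how even it is?

A: The mean share of their change in bond order that the two forming and breaking bonds have made at the chair transition state, 42%, and that at the boat transition state, 45%, are about the same. As for evenness, the synchronicity at the boat transition state, 0.64, is smaller than that at the chair transition state, 0.74.

B: Does the C9-C2 distance at the transition state go along with the barrier?

A: In this pair the lower barrier in electronic energy above the reactant at its lowest located minimum at ωB97M-V/def2-TZVP//B3LYP-D3(BJ)/def2-SVP in the gas phase goes with the shorter C9-C2 distance at the transition state.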